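`COC(=O)c1ccc([C:1](=[O:7])[N:3](C)[SiH3:4])cc1`

Si4-O7 is the bond to be made and Si4-N3 the bond to be broken in `COC(=O)c1ccc([C:1](=[O:7])[N:3](C)[SiH3:4])cc1>>COC(=O)c1ccc(/[C:1]([O:7][SiH3:4])=[N:3]\C)cc1`.

As drawn, from left to right, this step is a 1,3-shift of a silyl group from nitrogen to oxygen.

What does the starting molecule hold? A benzene ring carries two groups at opposite ring positions. One is a methyl ester group, whose carbon has a double bond to one oxygen and a single bond to a methoxy oxygen. The other group is attached through C1, a carbon with a double bond to O7 and a single bond to N3. N3 has three neighbours: C1, a methyl group and Si4. Si4 bears three hydrogens besides N3. Neither structure carries a formal charge.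

Which atoms take part? There are four: O7, C1, N3 and Si4, linked as a chain in that sequence. O7 and Si4 stand at the two ends of this chain, and the reactant has no bond between them.

What becomes of the two bonds at C1 inside that chain? N3-C1 rises to a double bond. C1-O7 drops to a single bond.

What is new in the product? O7 now bears Si4 and C1, each by a single bond. N3 now bears just two neighbours, the methyl group and C1, and the link to C1 is its double bond.

Which parts stand unchanged on both sides? These are the methyl ester group, the benzene ring with its bond to C1, the methyl group on N3 and the three hydrogens on Si4.

Counted from the reactant at its lowest located minimum; in this class one molecule passes through the saddle point; all at B3LYP-D3(BJ)/def2-SVP in the gas phase, the geometries and harmonic frequencies too. Zero-point energy is what a molecule's vibrations keep at absolute zero; a barrier takes in its change from starting point to saddle point. In electronic energy 12.1 kcal/mol, with zero-point energy 11.6 kcal/mol: this reaction's correction comes to -0.5 kcal/mol. Four in five of 104 counted reactions of the class show a correction from -0.8 kcal/mol to -0.3 kcal/mol, median -0.5 kcal/mol. A margin of 0.3 kcal/mol around the electronic barrier less 0.5 kcal/mol took in at least four in five of these reactions: keep it for a further reaction. For this reaction the median correction gives 11.6 kcal/mol, the computed barrier 11.6 kcal/mol: a gap of 0.0 kcal/mol, inside the margin.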